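The step is drawn as `CC(=O)[CH:5]=[N+:1]=[N-:4].COC[C:8]#[N:6]>>COC[C:8]1=[N:6][N:4]=[N:1][C@@H:5]1C(C)=O`. An acetyl group and one hydrogen sit on the reacting carbon C5 of the diazo compound `CC(=O)[CH:5]=[N+:1]=[N-:4]`; the reacting carbon C8 of the nitrile `COC[C:8]#[N:6]` carries a methoxymethyl group, whose methylene carbon is bound directly to C8. As drawn, from left to right, this step is a 1,3-dipolar cycloaddition of a diazo compound to a nitrile. In the diazo compound, C5 is bound to N1, which bears the positive formal charge, and N1 is bound to the terminal N4, which bears the negative one. In the nitrile, N6 is the terminal atom, triply bound to C8 and carrying no substituent. The product `COC[C:8]1=[N:6][N:4]=[N:1][C@@H:5]1C(C)=O` is a ring of five atoms, three of them nitrogen, running C5, C8, N6, N4, N1, and it carries no formal charges. Two bonds are new on that side: C5-C8 links the two carbons, and N4-N6 links the two terminal nitrogens. C5-N1 drops to a single bond, and C8-N6, triple in the nitrile, is a double bond in the product. C5 bears four different substituents in the ring, the acetyl group, hydrogen, C8 and N1, and is drawn as a stereocentre of one configuration. Only the level of the energy changes: the geometries are those of B3LYP-D3(BJ)/def2-SVP; a reaction energy is the difference between the separate, relaxed molecules of the two sides; the energies are electronic, in the gas phase. For this step the calculation gives a reaction energy of -0.4 kcal/mol at B3LYP/def2-SVP and of -6.2 kcal/mol at B3LYP-D3(BJ)/def2-SVP; that is a shift of -5.8 kcal/mol. In this class, with 63 steps counted, the shift has a median of -6.5 kcal/mol, eight of ten from -8.5 kcal/mol to -5.0 kcal/mol; this step, one of those counted, lies inside that span. On a further step of the class, the class's rule gives its reaction energy at B3LYP-D3(BJ)/def2-SVP as the one at B3LYP/def2-SVP less 6.5 kcal/mol, give or take 2.0 kcal/mol, as far as that span reaches from the median; it is the shift's spread that the margin measures: how near either level comes to the true value is another matter. On this step: -0.4 kcal/mol less 6.5 kcal/mol gives -6.9 kcal/mol, where B3LYP-D3(BJ)/def2-SVP gives -6.2 kcal/mol; the difference, 0.7 kcal/mol, is inside the margin.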